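As drawn, `C[C:8]1=[CH:1][C@H:9](C)[C:5](=[O:6])[CH2:7]1>>C[C:8](/[CH:1]=[CH:9]/C)=[CH2:7].[C-:5]#[O+:6]` places a methyl group and a hydrogen on C9 and two hydrogens on C7, the two carbons bonded to the carbonyl carbon C5. As drawn, from left to right, this step is a cheletropic loss of carbon monoxide from a cyclic ketone to a diene. The reactant `C[C:8]1=[CH:1][C@H:9](C)[C:5](=[O:6])[CH2:7]1` is a five-membered ring with one carbon-carbon double bond, between C8 and C1; C8 bears a methyl group and C1 a hydrogen. The product side holds two separate molecules, the open-chain diene `[CH2:7]=[C:8](C)/[CH:1]=[CH:9]/C` and carbon monoxide `[C-:5]#[O+:6]`. C9-C5 breaks and C7-C5 breaks. C9-C1 rises to a double bond, C8-C7 rises to a double bond, and C1-C8 drops to a single bond. In carbon monoxide, C5 and O6 share a triple bond, with a formal negative charge on C5 and a formal positive charge on O6. C9 is a stereocentre in the reactant and is lost as one in the diene, where the new double bond C9-C1 is drawn trans. Throughout this class one molecule becomes two; a reaction energy here is the product side's energy less the reactant side's, taken between the separate, relaxed molecules of the two sides; everything here is at B3LYP-D3(BJ)/def2-SVP in the gas phase, the geometries and harmonic frequencies too. The correction of this step is -4.1 kcal/mol: its reaction energy is 28.1 kcal/mol in electronic energy and 24.0 kcal/mol with zero-point energy. Every vibration keeps some energy even at absolute zero, its zero-point energy; where one molecule splits, some of its vibrations turn into translation and rotation of the two parts, which takes from the product side's zero-point energy. Taking every class together, over 8,144 computed steps in which one molecule becomes two, none larger than 24 non-hydrogen atoms, the corrections centre on a median of -3.8 kcal/mol, with four in five between -5.0 kcal/mol and -2.4 kcal/mol; so a step of no known class is estimated by its electronic reaction energy less 3.8 kcal/mol, with 1.4 kcal/mol as the margin. Among 454 counted steps of this class the median correction is -4.1 kcal/mol; -4.3 kcal/mol to -3.8 kcal/mol holds four in five; the step told here stands inside that range. Knowing the class sharpens the estimate: take 4.1 kcal/mol off the electronic reaction energy of a further step to reach the one with zero-point energy, margin 0.3 kcal/mol, as far as that range reaches from the median; the two margins come from how far the corrections scatter; the error of the level itself is in neither. Worked on this step, the rule by the count of molecules gives 24.3 kcal/mol; computed: 24.0 kcal/mol; 0.3 kcal/mol apart, inside the count's margin of 1.4 kcal/mol. The class's rule on this step: 28.1 kcal/mol less 4.1 kcal/mol gives 24.0 kcal/mol, which is the computed value to the tenth; on this step the class's rule is the closer of the two.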